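`c12c([nH]c(-c3ccc(cc3)C(=O)C)n2)[n:3]cc(Br)c1.C[CH2:1][Br:7]`

The bonds to track are N3-C1 and C1-Br7, in this step: `c12c([nH]c(-c3ccc(cc3)C(=O)C)n2)[n:3]cc(Br)c1.C[CH2:1][Br:7]>>c1c(-c2[nH]c3c(cc(c[n+:3]3[CH2:1]C)Br)n2)ccc(C(=O)C)c1.[Br-:7]`. N3-C1 forms and C1-Br7 breaks, both in the same step. What happens here is a displacement of halide from an alkyl halide by a pyridine-type nitrogen.

The substrate is a six-membered ring fused to a five-membered ring, and the five-membered ring carries a benzene ring with an acetyl group. N3 has two ring carbons as neighbours and no hydrogen. One of these neighbours is a fusion carbon, which also bears the ring nitrogen that carries a hydrogen. A ring bromine stands two carbons along from N3; it is a different atom from Br7, and the drawn product keeps it. On the other partner, C1 is a methylene carbon with a methyl group, two hydrogens and Br7. In the product, N3 carries a formal positive charge and Br7 is bromide.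

Note for later: the charges and the Wiberg bond orders come from GFN2-xTB. Three things are open. How long are the two bonds at the saddle point? How far has each one changed there? How large is the barrier?

For scale, take each bond in its drawn state: the computation gives C1-Br7 measuring 1.97 Å at the start of the path and an N3-C1 distance of 1.49 Å at the path's product end. For the geometry in question, the computed structure has N3-C1 at 2.02 Å and C1-Br7 at 2.56 Å at the saddle. The bonding in that structure comes out as an N3-C1 bond order of 0.31 and a C1-Br7 bond order of 0.53.

One more question on this pair: which partner gives electrons? The substrate has given up charge at the transition state, and the bromoethane has taken up charge at the saddle point.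

On to the energy: energies are gas-phase free energy (1 atm, 298 K, low modes after Grimme), measured from the two partners' complex, save where noted. The source of both geometries and energies is OrbMol v2, a neural network potential. How high is the step? It comes out with a barrier of 36.4 kcal/mol. One initial conformer stands behind the barrier. The potential aims to copy ωB97M-V in def2-TZVPD.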